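`FC(F)(F)c1ccc([C:8]([CH:10]=[C:3]=[O:9])=[O:7])cc1.[CH2:5]=[O:2]>>FC(F)(F)c1ccc([C:8]2=[CH:10][C:3](=[O:9])[O:2][CH2:5][O:7]2)cc1`

`FC(F)(F)c1ccc([C:8]([CH:10]=[C:3]=[O:9])=[O:7])cc1.FC(F)(F)[CH:5]=[O:2]>>FC(F)(F)c1ccc([C:8]2=[CH:10][C:3](=[O:9])[O:2][C@H:5](C(F)(F)F)[O:7]2)cc1`

The pair shown is made of two reactions of a single class: each time, from left to right as drawn, a [4+2] cycloaddition of an alpha-oxoketene with a carbonyl compound to a 1,3-dioxin-4-one.

Same in both: the left-hand side has the identical ketene partner. C8 carries the aryl ring with its trifluoromethyl group, has a double bond to O7 and a single bond to C10, and C10 is double-bonded to C3, which is double-bonded to O9. The bond changes are also identical, so I note them once. Two bonds form: O7-C5 and C3-O2. C8-C10 rises to a double bond. O7-C8 drops to a single bond, C10-C3 drops to a single bond, and C5-O2 drops to a single bond. Nothing comes apart: every pair of atoms bonded on the left is still bonded on the right.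

Each right-hand side is one molecule with a six-membered ring. Its ring atoms are C8, C10, C3, O2, C5 and O7, with O7 bonded back to C8.

The changed group sits on C5, an atom whose bonds change. In the hydrogen member, the second molecule on the left is formaldehyde, with two hydrogens on C5, and both stay on C5 in the ring. In the trifluoromethyl member, that molecule is trifluoroacetaldehyde, with one hydrogen and a trifluoromethyl group on C5. On the right, that group stands on the ring carbon between O2 and O7, and C5 is drawn with a defined configuration.

The four numbers rest on the structures optimised at B3LYP-D3(BJ)/def2-SVP, on which the harmonic frequencies are computed at the same level; lower means further towards the negative; at 1.0 kcal/mol or less apart, two reaction energies are too close to call; one definition serves both members: right-hand side less left-hand side, taken between the separate, relaxed molecules of the two sides; the four reaction energies are computed at B3LYP-D3(BJ)/def2-SVP for the gas phase; the conditions behind a free energy are an ideal gas at 1 atm for each molecule, and 298.15 K; both reactions join two molecules into one; the entropy lost with the free motion of two molecules enters only the free energy, with a plus sign.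

The reaction energies in electronic energy are -36.7 kcal/mol (the hydrogen member) and -36.0 kcal/mol (the trifluoromethyl member); with a difference of 0.7 kcal/mol no lower member is named.

Taken in free energy, the reaction energy is -17.3 kcal/mol in the hydrogen member's case and -15.9 kcal/mol in the trifluoromethyl member's: the hydrogen member is lower in reaction energy by 1.4 kcal/mol.

The difference, the trifluoromethyl member's reaction energy less the hydrogen member's, is what a formal exchange would cost or give: the trifluoromethyl member's reaction forwards together with the hydrogen member's backwards.

The shifts from electronic energy to free energy are +19.4 kcal/mol (the hydrogen member) and +20.1 kcal/mol (the trifluoromethyl member); the difference was +0.7 kcal/mol and becomes +1.4 kcal/mol: a change of 0.7 kcal/mol.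

For this class the count runs over 824 pairs, which draw on 468 reactions: a pair's difference changes by a median of 0.4 kcal/mol, against 19.7 kcal/mol for a reaction energy alone, both as sizes; in eight pairs out of ten the change is 0.8 kcal/mol or less; ranking is possible in electronic energy for 551 pairs: in free energy the ranking comes out the same in 498, opposite in 3, too close to call in 50; the pairs counted for the class include this pair.

If a further pair from the class is to be judged, the difference in electronic energy serves as the estimate in free energy, to within 0.8 kcal/mol eight times out of ten; the ranking is kept in 498 of 551 ranked pairs; a difference changes by 0.4 kcal/mol in the median, a reaction energy on its own shifts by 19.7 kcal/mol: at least twice as much; the 0.8 kcal/mol reflects how the differences scatter, not how accurate the harmonic treatment is.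

This pair's own difference changes by 0.7 kcal/mol between the two settings, within the rule's 0.8 kcal/mol; and a ranking is possible in free energy (the hydrogen member lower) but not in electronic energy.

How often such an estimate holds was counted on some computed cases of the class; for further cases it may hold less often.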